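Start with the drawing and look at what sits on and next to the reacting atoms: `CC(=O)N(C)[C:2]1=[CH:10][C@@H:11]2[CH2:3][CH2:1][C@H:4]1[C:5](C#N)=[C:9]2C#N>>CC(=O)N(C)[c:2]1[cH:10][cH:11][c:9](C#N)[c:5](C#N)[cH:4]1.[CH2:3]=[CH2:1]`.

As drawn, from left to right, this step is a retro-Diels-Alder loss of an alkene from a bicyclooctadiene to an arene.

What sits on the atoms that lose a bond? C11 and C4 are the two bridgeheads of the reactant, and each carries one hydrogen. Each is joined to one methylene carbon of the two-carbon bridge: C11 to C3, and C4 to C1. Now look one atom further out. Next to C4 you find C2 and C5, and next to C11 you find C10 and C9. C2 bears a nitrogen, and that nitrogen carries a methyl group and an acetyl group. C5 and C9 each bear a cyano group, and the bond between them, C5-C9, is drawn double. C10 has one hydrogen, and C10-C2 is the other drawn double bond of the reactant.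

Which bonds break? C11-C3 breaks, and C4-C1 breaks. What becomes of the bridge? C1-C3 rises to a double bond, and C3 and C1 leave as ethene, `C=C`. And what is left behind? C2, C10, C11, C9, C5 and C4 make up the six-membered ring of `CC(=O)N(C)[c:2]1[cH:10][cH:11][c:9](C#N)[c:5](C#N)[cH:4]1`, where all six ring bonds are drawn alike. C11-C10, C11-C9, C2-C4 and C4-C5, each drawn single in the reactant, gain double-bond character.

The geometries are those optimised in the gas phase, and a solvent model enters by single-point energies on them; each barrier stands above the reactant at its lowest located minimum; every barrier here is an electronic energy at B3LYP-D3(BJ)/def2-SVP. This step's barrier stands at 32.0 kcal/mol in the gas phase and at 31.4 kcal/mol in a conductor-like polarizable continuum model of toluene: the change of medium shifts the barrier by -0.6 kcal/mol. Taking the 158 counted steps of the class together, the median of the shifts is -0.4 kcal/mol, and -0.6 kcal/mol to -0.1 kcal/mol is the span of eight in ten; this step is one of the counted; it lies at the lower edge of that span. Should a further step of the class come up, to get the barrier in the conductor-like model of toluene, take 0.4 kcal/mol off the one in the gas phase; the margin on that is 0.3 kcal/mol (so far does the span reach from its median); the margin takes up the spread of the shift: how near a continuum model comes to a real solvent is another matter; at 0.3 kcal/mol the margin is over half of the median's 0.4 kcal/mol: the rule says which way the barrier shifts rather than how far. Worked through for this step, 32.0 kcal/mol less 0.4 kcal/mol equals 31.6 kcal/mol; the barrier computed in the conductor-like model of toluene is 31.4 kcal/mol, so that 0.2 kcal/mol lies between the two, inside the margin; had nothing been taken off, 0.6 kcal/mol would lie between the two.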